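`Fc1c(F)c(F)c([N:3]2[C:4](c3ccccc3)=[CH:1][C:2](=[O:10])[C:9]2=[O:5])c(F)c1F`

A pentafluorophenyl group sits on the ring nitrogen N3 and a phenyl group on C4, the neighbour of N3 in the five-membered ring. C4 is doubly bonded to C1, and C1 is joined to C2. C2 and C9 are adjacent carbonyl carbons, bearing O10 and O5, and C9 closes the ring to N3. The reaction as drawn is `Fc1c(F)c(F)c([N:3]2[C:4](c3ccccc3)=[CH:1][C:2](=[O:10])[C:9]2=[O:5])c(F)c1F>>Fc1c(F)c(F)c(/[N:3]=[C:4](\c2ccccc2)[CH:1]=[C:2]=[O:10])c(F)c1F.[C-:9]#[O+:5]`. As drawn, from left to right, this step is a loss of carbon monoxide from a pyrrole-2,3-dione to an imidoylketene. Two bonds break, both at C9: N3-C9 and C9-C2. In the drawn structures N3-C4 rises to a double bond, C1-C4 drops to a single bond, C2-C1 rises to a double bond and C9-O5 rises to a triple bond.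

From the structures one would expect the two bonds at C9 to differ. The forecaster reasoned that C9-C2 would be the weak link, joining two carbonyl carbons. The forecaster argued that the lone pair of N3 would hold N3-C9 as an amide-type bond. C9-C2 should therefore stretch first, and N3-C9 should give way subsequently. The forecaster pictured C9 swinging outward on its tether to N3. The step should cost energy, since a ring and an amide bond would be traded for a ketene, an imine and carbon monoxide. That should place the transition state late. At the transition state C9-C2 should be essentially broken and N3-C9 well stretched. The path should therefore run in two stages, with carbon-carbon lengthening and then release of carbon monoxide at the nitrogen-carbon bond. The forecaster inferred the height of the barrier from the vigorous heating that this loss of carbon monoxide should need.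

The level is B3LYP-D3(BJ)/def2-SVP in the gas phase and the energies are given in electronic energy, unless something else is named; a barrier is counted from the minimum at the reactant end of the path. The charges are IAO charges and the bond orders are of Wiberg's kind, in the IAO basis. Along the path the atom to watch is C9, with its bonds to N3 and C2: 3% into the stretch of the path in which the bonds change, the electronic energy at B3LYP-D3(BJ)/def2-SVP in the gas phase stands at 9.2 kcal/mol above the minimum at the reactant end of the path; N3-C9 is 1.48 Å long (bond order 0.98), C9-C2 is 1.67 Å long (0.80).

Do N3-C9 and C9-C2 change together or one after the other? N3-C9 is half changed at 34% of the stretch of the path in which the bonds change, and C9-C2 is half changed at 42% of that stretch. The blind forecast that C9-C2 would change before N3-C9 along the path is one that these numbers lean against: they put N3-C9 ahead, though not by enough on every measure for a firm call.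

Where does the transition state lie? The transition state comes at 55% of the stretch of the path in which the bonds change. The blind forecast that the transition state would be late holds: judged by how far the bond changes have come at the transition state, 72% on average (under 40% early, over 60% late), the transition state is late; the per cent of the stretch says where it lies on the way, which is another measure.

The climb to this saddle point comes out as a 38.1 kcal/mol barrier in electronic energy above the minimum at the reactant end of the path at ωB97M-V/def2-TZVP//B3LYP-D3(BJ)/def2-SVP in the gas phase. Beside it stands a 38.9 kcal/mol barrier in electronic energy above the minimum at the reactant end of the path at B3LYP-D3(BJ)/def2-SVP in the gas phase. On the height of the saddle, the blind forecast of 37.0 kcal/mol for the barrier in electronic energy above the minimum at the reactant end of the path at B3LYP-D3(BJ)/def2-SVP in the gas phase came out 1.9 kcal/mol too low, which counts as a hit. Regarding the profile as a whole, the blind forecast that the path would run in two stages does not hold: the path has a single stage.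

Past the transition state, C9 is again the atom to look at: 98% into the stretch of the path in which the bonds change, the electronic energy at B3LYP-D3(BJ)/def2-SVP in the gas phase stands at 34.8 kcal/mol above the minimum at the reactant end of the path; N3-C9 is 2.53 Å long (bond order 0.09), C9-C2 is 2.80 Å long (0.03). The point at 98% of that stretch is not the path's end: its energy stands 4.4 kcal/mol above the minimum at the product end of the path. The calculation gives a reaction energy of 30.4 kcal/mol in electronic energy between the minima at the two ends of the path at B3LYP-D3(BJ)/def2-SVP in the gas phase. B3LYP-D3(BJ)/def2-SVP puts this step's reaction energy too high: on the same geometries ωB97M-V/def2-TZVP gives +22.2 kcal/mol.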